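The ring of atoms in which the bonds change is to be read from the reaction `C[CH:1]=[N+:3]=[N-:6].C/[N:4]=[CH:8]/CCC#N>>C[C@@H:1]1[N:3]=[N:6][N:4](C)[C@@H:8]1CCC#N`, and at the saddle point it has five members: C1, N3, N6, N4 and C8. As drawn, from left to right, this step is a 1,3-dipolar cycloaddition of a diazo compound to an imine.

Three of these atoms, C1, N3 and N6, come from the diazo compound `C[CH:1]=[N+:3]=[N-:6]`, diazoethane. C1 bears a methyl group and one hydrogen and is doubly bonded to N3. N3 carries a formal positive charge and is doubly bonded to the terminal atom N6, which carries a formal negative charge. The other two atoms, C8 and N4, come from the imine `C/[N:4]=[CH:8]/CCC#N`, a neutral molecule with no formal charges. N4 bears a methyl group. C8 bears one hydrogen and a chain of two methylene groups ending in a cyano group. As drawn, the methyl group on N4 and the chain on C8 stand on opposite sides of the C8-N4 double bond.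

Two bonds form, and each joins one molecule to the other: C1-C8 links the diazo carbon to the imine carbon, and N6-N4 links the terminal nitrogen to the imine nitrogen. C1-N3 drops to a single bond. C8-N4 drops to a single bond. N3 and N6 are joined by a double bond in the drawn structures on both sides of the arrow. No bond of the cyano group stands among the changes.

The product holds one new ring and no formal charges. C1 bears its methyl group and hydrogen beside N3 and C8, C8 bears its hydrogen and chain beside C1 and N4, and N4 bears its methyl group beside N6 and C8. C1 and C8 are both drawn as stereocentres. The drawn structures name the bonds that differ between the two sides; how these changes are spaced along the path they do not show.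

In this class two molecules meet at the saddle point; level, geometries and harmonic frequencies: B3LYP-D3(BJ)/def2-SVP; ideal gases, 298.15 K, 1 atm each; barriers count from the separated molecules. From electronic to Gibbs free energy a barrier adds three changes: zero-point energy, thermal enthalpy, and entropy times minus the temperature. This reaction's barrier: 14.8 kcal/mol in electronic energy, 29.5 kcal/mol in free energy; the correction is +14.7 kcal/mol. Two molecules become one unit at the saddle point, so free motion turns into vibration: the entropy term alone comes to +13.8 kcal/mol. 54 reactions of the class are counted: their median correction is +14.7 kcal/mol, and four of five run from +13.8 kcal/mol to +15.8 kcal/mol; here it lies inside that range. What to try on a further reaction of the class: add 14.7 kcal/mol, allow a margin of 1.1 kcal/mol; at least four cases in five stayed inside that. 14.8 kcal/mol plus 14.7 kcal/mol makes 29.5 kcal/mol; computed: 29.5 kcal/mol; the gap, 0.0 kcal/mol, lies inside the margin.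

How often such an estimate holds was counted on some computed cases of the class; for further cases it may hold less often.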